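The diazo compound `C[CH:6]=[N+:3]=[N-:8]` carries a methyl group and one hydrogen on C6; C6 is bonded to N3, which bears the formal positive charge, and N3 is bonded to the terminal N8, which bears the formal negative charge. Its partner `COC(=O)C1=CC(=O)[CH:5]=[CH:9]C1=O` is a quinone with a methyl ester group on the ring: C5 and C9 are the two carbons of a ring double bond, each with one hydrogen, and each is bonded to a ring carbonyl carbon. The carbonyl carbon next to C9 links it to the ring carbon that bears the ester group, whereas the carbonyl carbon next to C5 links it to a ring carbon that bears hydrogen. The product is `COC(=O)C1=CC(=O)[C@@H:5]2[N:8]=[N:3][C@@H:6](C)[C@@H:9]2C1=O`. The step drawn here, read from left to right, is a 1,3-dipolar cycloaddition of a diazo compound to an alkene. Two bonds are new on the product side: C6-C9 joins the diazo carbon to the alkene carbon on the ester side of the ring, and N8-C5 joins the terminal nitrogen to the other alkene carbon. C6-N3 drops to a single bond, and C9-C5 drops to a single bond. The atoms C5, N8, N3, C6 and C9 make up a new five-membered ring, in which the two nitrogens are joined by a double bond, and this ring is fused to the six-membered ring at C5 and C9. The formal charges on N3 and N8 are absent from the product. C6 bears the methyl group, one hydrogen, N3 and C9; C5 bears one hydrogen, N8, C9 and a carbonyl carbon; C9 bears one hydrogen, C5, C6 and the other carbonyl carbon. All three are drawn as stereocentres with a defined configuration. All energies are electronic energies in the gas phase; reaction energies are differences between the separate, relaxed molecules of the two sides; only the level of the energy changes: the geometries are those of B3LYP-D3(BJ)/def2-SVP. This step's reaction energy is -29.2 kcal/mol at B3LYP-D3(BJ)/def2-SVP and -36.2 kcal/mol at ωB97M-V/def2-TZVP; that is a shift of -7.0 kcal/mol. Within the class, over 719 counted steps, the median shift is -5.9 kcal/mol, with eight of ten between -7.4 kcal/mol and -4.4 kcal/mol; this step, one of those counted, lies inside that span. For a further step in this class, take 5.9 kcal/mol off the value at B3LYP-D3(BJ)/def2-SVP, and the result estimates its reaction energy at ωB97M-V/def2-TZVP, allowing 1.5 kcal/mol, that span's farthest reach from its median; that margin is on the change of level alone. This step by the rule: -29.2 kcal/mol less 5.9 kcal/mol comes to -35.1 kcal/mol, where ωB97M-V/def2-TZVP gives -36.2 kcal/mol, a gap of 1.1 kcal/mol, inside the margin.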